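The opening thought on seeing `CO/[CH:8]=[C:2](C(F)(F)F)/[CH:1]=[CH:5]\[CH3:7]>>CO[CH2:8]/[C:2](C(F)(F)F)=[CH:1]\[CH:5]=[CH2:7]` concerns one hydrogen: H7 leaves the methyl carbon C7 and ends on C8, the carbon that carries the methoxy group. As drawn, from left to right, this step is a [1,5]-sigmatropic hydrogen shift. In the reactant C8 is double-bonded to C2, which bears the trifluoromethyl group. C2 is joined to C1, C1 is double-bonded to C5, and C5 holds the methyl carbon C7. In the product C8 is saturated and carries the methoxy group and the former H7, while C7 is a terminal methylene. Of the drawn bonds to hydrogen, H7-C7 breaks and H7-C8 forms.

The forecaster pictured a cyclic transition state built from C7, C5, C1, C2, C8 and H7. It reasoned that the double bonds would reorganise in the same motion. The forecaster reasoned that the barrier would depend largely on the cost of bringing C7 and C8 within bonding range of one hydrogen with the conjugated system partly broken. The forecaster thought the substituents would matter modestly. The methoxy group on C8 was thought to donate into the diene and to make C8 a somewhat better acceptor of the moving hydrogen. The forecaster argued that the trifluoromethyl group on C2 would have a small effect on the barrier, since C2 would act as a node-like position in the cyclic array. The forecaster judged the reactant to be the favoured side, because it would keep a highly substituted diene conjugated with the oxygen lone pair, whereas the product would have a terminal methylene and would lose that conjugation. That preference was expected to push the barrier up and to move the hydrogen a little closer to C8 than to C7. The forecaster judged the resulting transition state central. It concluded with a figure for the barrier and one for each of the two bonds to H7.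

The height of the climb is the question to settle next. Energies are given in electronic energy at ωB97M-V/def2-TZVP//B3LYP-D3(BJ)/def2-SVP in the gas phase and a barrier is counted from the minimum at the reactant end of the path, unless something else is named. For this shift the calculation gives a 38.1 kcal/mol barrier at ωB97M-V/def2-TZVP//B3LYP-D3(BJ)/def2-SVP in the gas phase, in electronic energy, above the minimum at the reactant end of the path. The blind forecast of 35.0 kcal/mol for the barrier in electronic energy above the minimum at the reactant end of the path at ωB97M-V/def2-TZVP//B3LYP-D3(BJ)/def2-SVP in the gas phase turned out 3.1 kcal/mol too low.

The geometry of the saddle point comes next, starting from the bond that the hydrogen leaves. The reactant has H7-C7 measuring 1.10 Å at the reactant end of the path. The optimised transition state has H7-C7 measuring 1.44 Å at the transition state. The forecast of 1.45 Å for H7-C7 turned out 0.01 Å too long, which counts as a hit. On the receiving side the same structure shows H7-C8 measuring 1.42 Å. The forecast of 1.38 Å for H7-C8 turned out 0.04 Å too short, which counts as a hit. The new bond then settles with H7-C8 measuring 1.11 Å at the product end of the path.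

The electron distribution along the chain is the remaining matter. The charges are IAO charges and the bond orders are of Wiberg's kind, in the IAO basis, at B3LYP-D3(BJ)/def2-SVP. Around the moving hydrogen, the transition state shows a bond order of 0.45 for H7-C7 at the transition state and a bond order of 0.46 for H7-C8. The reactant is drawn with double bonds at C5-C1 and C2-C8, the product with double bonds at C7-C5 and C1-C2. At the transition state the chain carries a bond order of 1.44 for C5-C1 at the transition state and a bond order of 1.26 for C2-C8. Its other two links at the transition state carry a bond order of 1.39 for C7-C5 and a bond order of 1.45 for C1-C2. How far have the two bonds to hydrogen come at this point? H7-C7 stands at 53% of its change in bond order, and H7-C8 stands at 50% of its change in bond order. On average the two forming and breaking bonds stand at 51% of their change in bond order. Along the path the bonds change in one stage. The blind forecast that the transition state would be central holds: the transition state is central.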